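In `CN(C)C(=O)[C@H:5]([C:9]#[CH:2])[O:3][CH:4]=[CH2:7]>>CN(C)C(=O)[CH:5]=[C:9]=[CH:2][CH2:7][CH:4]=[O:3]` one new bond has to be made: C7-C2 forms. One bond has to be broken: O3-C5 breaks. As drawn, from left to right, this step is a propargyl Claisen-type [3,3]-sigmatropic rearrangement to an allene.

The starting material `[CH:2]#[C:9][C@H:5]([O:3][CH:4]=[CH2:7])C(=O)N(C)C` is a small open-chain molecule with one stereocentre, C5. That carbon carries four different things: a hydrogen, the dimethylamide group through its carbonyl carbon, the alkyne carbon C9, and the ether oxygen O3. The alkyne runs from C9 to C2, and C2 is its terminal carbon, bearing one hydrogen. On the other side of the oxygen stands a vinyl group: O3 is bonded to C4, which bears one hydrogen and is double-bonded to C7, a methylene end. Walk along the chain and the atoms come in the row C7, C4, O3, C5, C9, C2, with the bond to be broken in the middle and the bond to be made joining the two ends of the row. At the saddle point these reacting atoms form a ring of six atoms, with the amide carbonyl group s-cis to the developing C5-C9 double bond.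

Four further bonds change order as drawn. On the vinyl side, C4-O3 rises to a double bond and C7-C4 drops to a single bond. On the alkyne side, C5-C9 rises to a double bond and C9-C2 drops from triple to double.

What is new in `CN(C)C(=O)[CH:5]=[C:9]=[CH:2][CH2:7][CH:4]=[O:3]` is an aldehyde at C4 and an allene running through C5, C9 and C2. C5 now bears the dimethylamide group and one hydrogen; C2 bears one hydrogen and the methylene carbon C7.

The geometries come from B3LYP-D3(BJ)/def2-SVP; the barriers, electronic energies in the gas phase, count from the reactant at its lowest located minimum. This step's barrier is 27.9 kcal/mol at B3LYP-D3(BJ)/def2-SVP and 33.4 kcal/mol at ωB97M-V/def2-TZVP: it moves by +5.5 kcal/mol. For that change the class's median is +4.7 kcal/mol over 112 steps computed alike; eight of ten lie between +4.0 kcal/mol and +6.5 kcal/mol; this step lies inside that span. A next step of this class computed alike: its barrier at B3LYP-D3(BJ)/def2-SVP plus the class's median, give or take 1.8 kcal/mol, is what to expect at ωB97M-V/def2-TZVP: it held in eight of ten or more of these steps. For this step too the sum came within the allowance: 32.6 kcal/mol, 0.8 kcal/mol from its barrier at ωB97M-V/def2-TZVP; without the median added the miss is 5.5 kcal/mol; this step is one of the 112 steps counted.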